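Look at what has to change in `COC[S@:3](=O)[O:9][CH2:2][C:7](Cl)=[CH2:6]>>COC[S:3](=O)([CH2:6][C:7](Cl)=[CH2:2])=[O:9]`: C6-S3 has to form and C2-O9 has to break. As drawn, from left to right, this step is a [2,3] rearrangement of an allyl sulfinate to an allyl sulfone. Now read the rest off the drawing. C7 carries the chlorine and stands between C2 and C6. C6-C7 drops to a single bond, C7-C2 rises to a double bond, and O9-S3 rises to a double bond. S3 keeps its methoxymethyl group and its other oxygen on both sides of the arrow.

So what is open? Does an intermediate lie between the two ends? In the calculation, the path runs in one stage. And what does the saddle point look like? The optimised structure has lengths of 2.54 Å for C6-S3 and 2.04 Å for C2-O9 at the transition state. Compare the ends of the path: the reactant has C2-O9 at 1.42 Å at the reactant end of the path, and the product has C6-S3 at 1.84 Å at the product end of the path.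

Before we go on, a word on terms: bond orders are Wiberg bond orders in the IAO basis and charges are IAO charges, at B3LYP-D3(BJ)/def2-SVP. How far has each bond come? C2-O9 has made 61% of its change in bond order at the transition state, while C6-S3 has made 30% of its change in bond order. Which one moves first? Here, along the path C2-O9 changes before C6-S3. You can see the same bond in the motion across the saddle point, which has a single imaginary frequency of 340i cm-1: C2-O9 makes up 85% of the stretching of the two forming and breaking bonds in the imaginary mode. Where does this point lie between reactant and product? This is a central transition state, and on average the two forming and breaking bonds stand at 46% of their change in bond order at the transition state.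

What happens to the charges on the atoms of the breaking and forming bonds? O9 carries -0.57 e on O9 at the reactant end of the path and -0.74 e on O9 at the transition state. S3 carries 1.17 e on S3 at the reactant end of the path and 1.38 e on S3 at the transition state.

How high is the climb, then? For the energies, take this convention: the setting, unless another is named: electronic energy, ωB97M-V/def2-TZVP//B3LYP-D3(BJ)/def2-SVP, the gas phase, with a barrier measured from the minimum at the reactant end of the path. The calculation gives a 36.1 kcal/mol barrier above the minimum at the reactant end of the path, in electronic energy at ωB97M-V/def2-TZVP//B3LYP-D3(BJ)/def2-SVP in the gas phase. And where does the step end? It ends with a reaction energy of -10.4 kcal/mol between the minima at the two ends of the path, in electronic energy at ωB97M-V/def2-TZVP//B3LYP-D3(BJ)/def2-SVP in the gas phase.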